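Student: When somebody quotes "the barrier" of this cycloaddition, which number is meant?

Tutor: Start with the structures. The diene `[CH2:5]=[CH:8][C:4](=[CH2:2])Cl` bears a chlorine on the inner carbon C4, between the methylene end C2 and C8. The other partner, `N#C/[CH:3]=[CH:1]/Cl`, has a cyano group on C3 and a chlorine on C1, on opposite sides of its double bond. C5-C3 forms and C2-C1 forms in the same step. C8-C4 rises to a double bond, while C5-C8, C4-C2 and C3-C1 each drop to a single bond. The product `N#C[C@H]1CC=C(Cl)C[C@@H]1Cl` is a six-membered ring. At the transition state the reacting atoms form a ring of six atoms, and its shape is endo.

From the structures alone, the forecaster reasoned that the cyano group would pull electron density out of its alkene and make it a better acceptor. It thought that the chlorine on C1 would help little and would add some drag. The chlorine on C4 was expected to make the diene a slightly better donor. The forecaster concluded that the barrier should be that of an ordinary cycloaddition with one activating group. For the reaction energy it reasoned that two pi bonds would be traded for two sigma bonds, and that lost conjugation should take a little of the gain back.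

Now a convention is needed: unless something else is named, an energy here is an electronic energy at ωB97M-V/def2-TZVP on geometries from B3LYP-D3(BJ)/def2-SVP in the gas phase, and a barrier is counted from the separated molecules. With that fixed, the saddle point comes out as a 20.8 kcal/mol barrier in electronic energy above the separated molecules at ωB97M-V/def2-TZVP//B3LYP-D3(BJ)/def2-SVP in the gas phase. On the height of the climb, the blind forecast of 22.0 kcal/mol for the barrier in electronic energy above the separated molecules at ωB97M-V/def2-TZVP//B3LYP-D3(BJ)/def2-SVP in the gas phase lies 1.2 kcal/mol over the calculated value and counts as a hit. The blind forecast of -40.0 kcal/mol for the reaction energy in electronic energy between the separate, relaxed molecules of the two sides at ωB97M-V/def2-TZVP//B3LYP-D3(BJ)/def2-SVP in the gas phase lies 9.9 kcal/mol over the calculated value.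

That bare number is only the starting kind of energy. As for the vibrations, going from electronic energy to electronic energy with zero-point energy at B3LYP-D3(BJ)/def2-SVP in the gas phase raises the barrier, counted from the separated molecules, by 1.6 kcal/mol. The enthalpy of activation is the difference in heat content between the transition state and the starting molecules, thermal terms included. For this step, going from electronic energy to enthalpy at B3LYP-D3(BJ)/def2-SVP in the gas phase moves the barrier, counted from the separated molecules, by 0.8 kcal/mol, which counts as about the same. The free energy is another matter: going from electronic energy to free energy (harmonic, 1 atm) at B3LYP-D3(BJ)/def2-SVP in the gas phase raises the barrier, counted from the separated molecules, by 14.5 kcal/mol. Once the low modes are handled separately, going from electronic energy to free energy (low modes after Grimme, 1 atm) at B3LYP-D3(BJ)/def2-SVP in the gas phase raises the barrier, counted from the separated molecules, by 15.1 kcal/mol. Changing the standard state as well, the calculation arrives at a 34.1 kcal/mol barrier in free energy (low modes after Grimme, 1 M) above the separated molecules at ωB97M-V/def2-TZVP//B3LYP-D3(BJ)/def2-SVP in the gas phase.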